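How high is the barrier for this step, and how long are the two forming bonds at the transition state? `N#C[C@@H]1CC[C@H]([C:6]#[CH:1])N1C(=O)CN[C@H]1CC[C@H](Oc2ncc(C#N)cc2)CC1.[N-:4]=[N+:3]=[N:7]C1CCCCC1>>O=C(CN[C@H]1CC[C@@H](CC1)Oc1ccc(cn1)C#N)N1[C@H](C#N)CC[C@@H]1[c:6]1[cH:1][n:4][n:3][n:7]1C1CCCCC1`

The forecaster reasoned that both new bonds would form in a single step. The drawing shows a cycloaddition of an azide to a terminal alkyne that gives the 1,5-triazole. Let us read the structures together. In the reactants, C1 and C6 are the two alkyne carbons: C1 carries a hydrogen, and C6 carries the five-membered ring. N7 is the azide nitrogen bonded to the cyclohexyl ring, and N4 is the terminal one. In the product, C1 is bonded to N4 and C6 to N7.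

The forecaster was shown the structures, the bonds that change, the method and what was asked, but no number. The forecaster judged that neither partner was strongly activated. It reasoned that the alkyne had no conjugated acceptor and that the azide was a plain alkyl azide. The forecaster thought that the amide nitrogen on the ring carbon bearing the alkyne would lower the alkyne orbitals slightly. It argued that both the azide and the alkyne would have to bend substantially. It thought that the cyclohexyl group on N7 and the ring carbon on C6 would come close together in this regiochemistry. It also assumed that part of the stabilisation between the two partners would be lost at the saddle point. The forecaster concluded that both effects should push the barrier up. For the geometry, it expected C6-N7 to be the longer forming bond, because the two groups would meet at that end. It thought that the unhindered C1-N4 bond could advance further and be shorter.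

Now to the calculation. Both energies and geometries were computed with the neural network potential OrbMol v2. The potential imitates ωB97M-V with def2-TZVPD. Energies and geometries both include a correction from a small network trained on like steps at the potential's target DFT level. A word on the energies: gas-phase electronic energy is meant, measured from the two partners' complex.

So how high does the barrier lie? The calculation returns an activation barrier of 25.1 kcal/mol. The blind guess of 24.0 kcal/mol for the barrier lies 1.1 kcal/mol under the calculated value. For the step as a whole, there is an energy of reaction of -64.5 kcal/mol, between the minima at either end. In the product, the triazole ring has C1-N4 measuring 1.35 Å in the path's last minimum and C6-N7 at 1.37 Å at the product end of the path. The start is one located arrangement of the partners, in one conformer, which need not be the lowest.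

Now look at the transition state itself. For the bonds, Wiberg bond orders and charges are from GFN2-xTB. The two forming bonds show a C1-N4 bond order of 0.32 in the transition state and a C6-N7 bond order of 0.22. Beside them stand a C1-C6 bond order of 2.57, an N7-N3 bond order of 1.49 and an N3-N4 bond order of 2.03. Then come the distances you asked about. The computed geometry has C1-N4 at 2.03 Å in the transition state. The forecast of 2.12 Å for C1-N4 is 0.09 Å longer than the calculated value. At the other alkyne carbon, the computed geometry has C6-N7 measuring 2.26 Å at the saddle. The forecast of 2.27 Å for C6-N7 is 0.01 Å longer than the calculated value.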